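`CCOC(=O)[CH2:4][C:7](=[O:9])[N-:2][N+:6](C)(C)C`

Take the left-hand structure and start at N2. You will see a formal negative charge on N2, and right next to it N6, a nitrogen with a formal positive charge that carries three methyl groups. N2 is also bonded to C7, the carbonyl carbon, whose double bond goes to O9. The third neighbour of C7 is C4, a methylene carbon, and C4 is attached in turn to the ethyl ester group. Here is the step as drawn: `CCOC(=O)[CH2:4][C:7](=[O:9])[N-:2][N+:6](C)(C)C>>CCOC(=O)[CH2:4][N:2]=[C:7]=[O:9].C[N:6](C)C`.

The step drawn here, read from left to right, is a Curtius-type rearrangement of an N-acyl aminimide, the carbon group passing from the acyl carbon to nitrogen as the tertiary amine leaves.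

Now compare the two sides and read off what has to change. On the right, C4 is bonded to N2, so C4-N2 forms. C4-C7 breaks. N2-N6 breaks as well, and that releases the tertiary amine `CN(C)C`. C7 stays on N2 and keeps O9, and C7-N2 rises to a double bond. The organic product on the right is `CCOC(=O)CN=C=O`. The drawing leaves open the order of these changes, the place of the transition state and the height of the barrier, and you will meet each of these in turn.

Two conventions for what comes. What follows is electronic energy at B3LYP-D3(BJ)/def2-SVP in the gas phase, with each barrier counted from the minimum at the reactant end of the path, wherever nothing else is named. Also, by bond order is meant the Wiberg bond order in the IAO basis.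

Now walk along the path. Keep your eye on N2-N6 and C4-C7, and note where C4-N2 stands. In the calculation, the point at 24% of the stretch of the path in which the bonds change has an electronic energy at B3LYP-D3(BJ)/def2-SVP in the gas phase of 24.5 kcal/mol above the minimum at the reactant end of the path, with 2.19 Å for C4-N2 (bond order 0.10), 1.65 Å for C4-C7 (0.76), 1.92 Å for N2-N6 (0.61).

Do the bonds change together or one after the other? Along the path N2-N6 changes before C4-N2. For all three bonds, N2-N6 is half changed at 33% of the stretch of the path in which the bonds change, C4-C7 is half changed at 45% of that stretch, and C4-N2 is half changed at 59% of that stretch. The path runs in one stage.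

Where does the transition state lie? The transition state is reached at 48% of the stretch of the path in which the bonds change. Would you call that early or late? Early or late is judged here by the bond orders: on average the three forming and breaking bonds have come 54% of their way at the transition state (early under 40%, late over 60%), which makes it central; the place on the way, in per cent of the stretch, is a second measure. And how do C4-N2 and C4-C7 stand against N2-N6 there? At the transition state, C4-N2 is less advanced than N2-N6. At the transition state, C4-C7 is less advanced than N2-N6.

How high is the climb to that point? It comes out as a barrier of 35.0 kcal/mol at B3LYP-D3(BJ)/def2-SVP in the gas phase, in electronic energy, above the minimum at the reactant end of the path. Beside it stands a barrier of 40.3 kcal/mol at ωB97M-V/def2-TZVP//B3LYP-D3(BJ)/def2-SVP in the gas phase, in electronic energy, above the minimum at the reactant end of the path.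

Now look once more at C4-N2, the new bond, and at C4-C7. On the calculated path, the point at 96% of the stretch of the path in which the bonds change has an electronic energy at B3LYP-D3(BJ)/def2-SVP in the gas phase of 0.9 kcal/mol above the minimum at the reactant end of the path, with 1.52 Å for C4-N2 (bond order 0.89), 2.12 Å for C4-C7 (0.06), 2.71 Å for N2-N6 (0.01). At 96% of that stretch the path is not yet at its end: the energy there lies 27.1 kcal/mol above the minimum at the product end of the path. The calculation gives a reaction energy of -26.2 kcal/mol at B3LYP-D3(BJ)/def2-SVP in the gas phase, in electronic energy, between the minima at the two ends of the path.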